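Follow the step `N#C[CH:4]([C-:8]=[NH2+:6])[OH:1]>>N#C/[CH:4]=[C:8](/[OH:1])[NH2:6]` along its path, and state where its transition state lies and how high its barrier stands.

Start at the reactant end of the path, with `N#C[CH:4]([C-:8]=[NH2+:6])[OH:1]`. Here C4 carries the cyano group, one hydrogen and the hydroxyl group through O1, and its fourth bond goes to C8. C8 has two neighbours, C4 and N6: it is drawn with a double bond to N6 and a formal negative charge, while N6 bears two hydrogens and a formal positive charge. The other side of the arrow is `N#C/[CH:4]=[C:8](/[OH:1])[NH2:6]`, with both formal charges gone. There O1 stands on C8 with its hydrogen still on it, and C8 also holds N6 with its two hydrogens. C4 keeps the cyano group and its hydrogen. So the hydroxyl group passes from C4 to its neighbour C8. Four bonds are involved. C8-O1 forms and C4-O1 breaks. C8-N6 drops to a single bond, and C8-C4 rises to a double bond. At the transition state the atoms C4, C8 and O1 form a ring of three, and C8-N6 lies outside it. The atom to watch along the path is O1, with one bond to C4 and one to C8 at stake.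

By bond order is meant the Wiberg bond order in the IAO basis, by charge the IAO charge. For the energies, unless something else is named, an energy here is an electronic energy at B3LYP-D3(BJ)/def2-SVP in the gas phase, and a barrier is counted from the minimum at the reactant end of the path.

On the climb, the distances from O1 to C8 and to C4 are the ones to read. At 27% of the stretch of the path in which the bonds change the electronic energy at B3LYP-D3(BJ)/def2-SVP in the gas phase is 36.1 kcal/mol above the minimum at the reactant end of the path, with C8-O1 at 1.99 Å (bond order 0.21), C4-O1 at 1.68 Å (0.84).

Where does the transition state lie? The transition state lies at 50% of the stretch of the path in which the bonds change. The path runs in one stage.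

How high does that point stand? In the calculation the climb to it comes out as a barrier of 51.5 kcal/mol in electronic energy above the minimum at the reactant end of the path at B3LYP-D3(BJ)/def2-SVP in the gas phase, beside a barrier of 57.2 kcal/mol in electronic energy above the minimum at the reactant end of the path at ωB97M-V/def2-TZVP//B3LYP-D3(BJ)/def2-SVP in the gas phase.

How far have C8-O1 and C4-O1 come by then, counted in bond order? The two forming and breaking bonds have made 48% of their change in bond order at the transition state, on average: by that measure (under 40% early, over 60% late) it is central; where it lies on the way, in per cent of the stretch, is another measure.

Past the transition state, the two distances from O1 are the ones to read once more. At 98% of the stretch of the path in which the bonds change the electronic energy at B3LYP-D3(BJ)/def2-SVP in the gas phase is 2.2 kcal/mol above the minimum at the reactant end of the path, with C8-O1 at 1.45 Å (bond order 0.98), C4-O1 at 2.17 Å (0.08). The point at 98% of that stretch is not the path's end: its energy stands 52.6 kcal/mol above the minimum at the product end of the path. The step has a reaction energy in electronic energy between the minima at the two ends of the path at B3LYP-D3(BJ)/def2-SVP in the gas phase that comes to -50.4 kcal/mol.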